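`C=C[C:4]#[N+:3][O-:1].COC[CH:7]=[CH2:8]`

Two bonds have to be made in this case, C4-C8 and O1-C7, and none has to be broken outright. The partners are `C=C[C:4]#[N+:3][O-:1]`, in which C4 carries a vinyl group and is drawn with a triple bond to N3, while N3 bears a formal positive charge and O1 a formal negative one, and `COC[CH:7]=[CH2:8]`, whose terminal alkene runs from the methylene end C8 to C7, the carbon that holds the methoxymethyl group. The product `C=C[C:4]1=[N:3][O:1][C@H:7](COC)[CH2:8]1` contains a five-membered ring made up of O1, N3, C4, C8 and C7. In the drawn structures C4-N3 drops to a double bond. Likewise C8-C7 drops to a single bond. The formal charges on N3 and O1 are gone in the product, and C7 has become a stereocentre. At the transition state the reacting atoms form a ring of five atoms.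

The structures leave several matters open. How long are the two new contacts, and what bond orders do they carry, at points along the way from the reactant end to the product end? Where on that way does the transition state lie? Does the ring close in a single event, or is there a pause between the two closures? How high is the climb, and how does it depend on the method chosen for the energy?

Some conventions come in front of the numbers. Throughout this discussion, charges are IAO charges and bond orders are Wiberg bond orders in the IAO basis. Likewise, energies are given in electronic energy at B3LYP-D3(BJ)/def2-SVP in the gas phase, unless something else is named, and a barrier is counted from the complex of the two partners.

On the question of a pause, the path runs in one stage. The place to look on the reactant side is the pair of contacts across the open ring, from C4 to the methylene end C8 and from O1 to the substituted carbon C7: 25% into the stretch of the path in which the bonds change, the electronic energy at B3LYP-D3(BJ)/def2-SVP in the gas phase stands at 15.3 kcal/mol above the complex of the two partners; C4-C8 is 2.26 Å long (bond order 0.23), O1-C7 is 2.46 Å long (0.15).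

The location of the saddle point is the next matter, and here the transition state lies at 30% of the stretch of the path in which the bonds change. As a classification, judged by how far the bond changes have come, the transition state is early.

For each of the two new bonds the calculation also marks a midpoint of its own change. For the carbon-carbon contact, C4-C8 reaches half of its change at 42% of the stretch of the path in which the bonds change. For the carbon-oxygen contact, O1-C7 reaches half of its change at 56% of that stretch.

Beyond both of these marks, the same two distances and their bond orders are again what to inspect, now with the energy counted against the complex from the other side: 75% into the stretch of the path in which the bonds change, the electronic energy at B3LYP-D3(BJ)/def2-SVP in the gas phase stands at 10.6 kcal/mol below the complex of the two partners; C4-C8 is 1.61 Å long (bond order 0.90), O1-C7 is 1.99 Å long (0.64).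

What remains is the height of the climb itself. The path traced above has a barrier of 15.6 kcal/mol in electronic energy above the complex of the two partners at B3LYP-D3(BJ)/def2-SVP in the gas phase. A single-point evaluation on the same geometries yields a barrier of 18.3 kcal/mol in electronic energy above the complex of the two partners at ωB97M-V/def2-TZVP//B3LYP-D3(BJ)/def2-SVP in the gas phase.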